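`CCC[C:3]1=[C:7](C(F)(F)F)[CH2:5][C:1](=[O:6])[CH2:4]1`

Note to self, start with the ring. It is five-membered, and the carbonyl carbon C1, double-bonded to O6, stands between two methylene carbons, C4 and C5. Across the ring lies the double bond between C3 and C7. C3 carries the propyl chain and C7 the trifluoromethyl group, and C4 is attached to C3, C5 to C7.

The step as drawn: `CCC[C:3]1=[C:7](C(F)(F)F)[CH2:5][C:1](=[O:6])[CH2:4]1>>CCC[C:3]([C:7](C(F)(F)F)=[CH2:5])=[CH2:4].[C-:1]#[O+:6]`.

Reading it off: C1-C5 and C1-C4 both break, and C1 and O6 leave as carbon monoxide. C5-C7 and C3-C4 each rise to a double bond and C1-O6 to a triple bond, while C7-C3 drops to a single bond.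

The step drawn here, read from left to right, is a cheletropic loss of carbon monoxide from a cyclic ketone to a diene.

The saddle point and the minima on both sides were optimised at B3LYP-D3(BJ)/def2-SVP in the gas phase, and every other level here is a single point on those geometries. How high is this saddle point above the ketone? What does each of the other levels do to that number, and in which direction? For reference, unless something else is named, an energy here is an electronic energy at B3LYP-D3(BJ)/def2-SVP in the gas phase, and a barrier is counted from the reactant at its lowest located minimum.

Shifts first, beginning with the dispersion term. In the calculation, at B3LYP-D3(BJ)/def2-SVP, in electronic energy, the D3(BJ) dispersion term lowers the barrier, counted from the reactant at its lowest located minimum, by 1.4 kcal/mol. Next comes a level with another functional and another basis set: set against B3LYP-D3(BJ)/def2-SVP, M06-2X/6-311+G(d,p)//B3LYP-D3(BJ)/def2-SVP moves the barrier, counted from the reactant at its lowest located minimum, by 0.7 kcal/mol, which counts as about the same, both in electronic energy in the gas phase. After that, set against B3LYP-D3(BJ)/def2-SVP, PBE0-D3(BJ)/def2-TZVP//B3LYP-D3(BJ)/def2-SVP raises the barrier, counted from the reactant at its lowest located minimum, by 4.0 kcal/mol, both in electronic energy in the gas phase. The last two levels use one functional with two basis sets. With the first of them, set against B3LYP-D3(BJ)/def2-SVP, ωB97X-D/6-311+G(d,p)//B3LYP-D3(BJ)/def2-SVP raises the barrier, counted from the reactant at its lowest located minimum, by 5.4 kcal/mol, both in electronic energy in the gas phase. With the second, set against B3LYP-D3(BJ)/def2-SVP, ωB97X-D/def2-TZVP//B3LYP-D3(BJ)/def2-SVP raises the barrier, counted from the reactant at its lowest located minimum, by 5.2 kcal/mol, both in electronic energy in the gas phase.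

Now the barriers themselves, starting from the geometry's own level and keeping the same order. For this saddle point, the barrier in electronic energy above the reactant at its lowest located minimum in the gas phase, always with the saddle point and the minima on both sides as optimised at B3LYP-D3(BJ)/def2-SVP, comes to 54.7 kcal/mol at B3LYP-D3(BJ)/def2-SVP, 56.1 kcal/mol at B3LYP/def2-SVP, 54.0 kcal/mol at M06-2X/6-311+G(d,p), 58.7 kcal/mol at PBE0-D3(BJ)/def2-TZVP, 60.1 kcal/mol at ωB97X-D/6-311+G(d,p) and 59.9 kcal/mol at ωB97X-D/def2-TZVP.

Last question: how much energy lies between the ketone and the diene plus carbon monoxide? The geometry's own level has a reaction energy of 32.4 kcal/mol in electronic energy between the separate, relaxed molecules of the two sides at B3LYP-D3(BJ)/def2-SVP in the gas phase. Next in the order stands a reaction energy of 30.6 kcal/mol in electronic energy between the separate, relaxed molecules of the two sides at B3LYP/def2-SVP//B3LYP-D3(BJ)/def2-SVP in the gas phase. After it comes a reaction energy of 26.0 kcal/mol in electronic energy between the separate, relaxed molecules of the two sides at M06-2X/6-311+G(d,p)//B3LYP-D3(BJ)/def2-SVP in the gas phase. Then there is a reaction energy of 38.0 kcal/mol in electronic energy between the separate, relaxed molecules of the two sides at PBE0-D3(BJ)/def2-TZVP//B3LYP-D3(BJ)/def2-SVP in the gas phase. The pair with the shared functional closes the list, first with a reaction energy of 31.9 kcal/mol in electronic energy between the separate, relaxed molecules of the two sides at ωB97X-D/6-311+G(d,p)//B3LYP-D3(BJ)/def2-SVP in the gas phase. The second of the pair has a reaction energy of 31.1 kcal/mol in electronic energy between the separate, relaxed molecules of the two sides at ωB97X-D/def2-TZVP//B3LYP-D3(BJ)/def2-SVP in the gas phase.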